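Two groups are set on the same carbon of the same triene chain. The 3-furyl member is drawn as `C=C/[CH:1]=[CH:6]\[CH:7]=[CH:3]/[CH2:8]c1ccoc1>>C=C[CH2:1]/[CH:6]=[CH:7]\[CH:3]=[CH:8]\c1ccoc1`, and the 1,3-dioxolan-2-yl member as `C=C/[CH:1]=[CH:6]\[CH:7]=[CH:3]/[CH2:8]C1OCCO1>>C=C[CH2:1]/[CH:6]=[CH:7]\[CH:3]=[CH:8]\C1OCCO1`. In both, C8 carries the varied group and H8, and C1 carries a vinyl group at the far end of the chain, with C6, C7 and C3 lying between the two termini. H8 moves from C8 to C1: the H8-C8 bond breaks and the H8-C1 bond forms. Along the chain, C8-C3 and C7-C6 each rise to a double bond, while C3-C7 and C6-C1 each drop to a single bond. C1 ends as a methylene between the vinyl group and C6. The one change therefore stands on an atom that loses a bond. The 3-furyl group is an unsaturated five-membered ring holding one oxygen, and the 1,3-dioxolan-2-yl group is a saturated five-membered ring holding two oxygens, bound through the carbon between them.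

The forecaster pictured the transition state as a delocalized array over C1, C6, C7, C3 and C8. From the structures one would expect the pi system of the 3-furyl group to overlap with a p orbital developing at C8. That overlap should delocalize the transition state. The 1,3-dioxolan-2-yl group would offer C8 no pi system, and its shift should look like an alkyl-substituted one. The forecaster expected the 3-furyl member to have the lower barrier, and it guessed a size for the gap.

Unless something else is named, an energy here is an electronic energy at ωB97M-V/def2-TZVP on geometries from B3LYP-D3(BJ)/def2-SVP in the gas phase and a barrier is counted from the reactant at its lowest located minimum. The blind forecast that the 3-furyl member would have the lower barrier holds: the barrier in electronic energy above the reactant at its lowest located minimum at ωB97M-V/def2-TZVP//B3LYP-D3(BJ)/def2-SVP in the gas phase for the 3-furyl member, 39.6 kcal/mol, is lower than that for the 1,3-dioxolan-2-yl member, 43.1 kcal/mol. On the size of the difference, the blind forecast of 3.0 kcal/mol for the gap by which the 3-furyl member would lie below the other, both barriers taken in electronic energy above the reactant at its lowest located minimum at ωB97M-V/def2-TZVP//B3LYP-D3(BJ)/def2-SVP in the gas phase, came out 0.5 kcal/mol too small, which counts as a hit. Going from the 3-furyl group to the 1,3-dioxolan-2-yl group on C8, the barrier in electronic energy above the reactant at its lowest located minimum at ωB97M-V/def2-TZVP//B3LYP-D3(BJ)/def2-SVP in the gas phase of the 1,3-dioxolan-2-yl member lies 3.5 kcal/mol above that of the 3-furyl member.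

The two transition states come next, and the bond orders are of Wiberg's kind, in the IAO basis and the charges are IAO charges, at B3LYP-D3(BJ)/def2-SVP. The varied group sits on C8. The next bond to ask about is H8-C8. In the calculation, H8-C8 and H8-C1 are about equally far along at the transition state of the 1,3-dioxolan-2-yl member. As for the position on the path, the transition state is central in both members. The two members are about the same in the mean share of their change in bond order that the two forming and breaking bonds have made, the charge on H8, the charge on C1 and the synchronicity, all at the transition state. On C8 itself the calculation has -0.20 e on C8 at the transition state of the 3-furyl member and -0.22 e on C8 at the transition state of the 1,3-dioxolan-2-yl member.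

Where the step ends, the reaction energy in electronic energy between the reactant and the product, each at its lowest located minimum at ωB97M-V/def2-TZVP//B3LYP-D3(BJ)/def2-SVP in the gas phase for the 1,3-dioxolan-2-yl member, 4.8 kcal/mol, is higher than that for the 3-furyl member, -0.3 kcal/mol. Read at the level of the geometries, the barrier in electronic energy above the reactant at its lowest located minimum at B3LYP-D3(BJ)/def2-SVP in the gas phase for the 3-furyl member, 36.4 kcal/mol, is lower than that for the 1,3-dioxolan-2-yl member, 41.4 kcal/mol.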